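Look at the drawing with me before anything else. The reactant is `[H]/[N:4]=[C:2](\N)C[CH:6]([NH2:1])C=C` and the product is `[H]/[N:1]=[C:6](\C=C)C[CH:2](N)[NH2:4]`. In the reactant, C2 carries a double bond to N4, which bears one hydrogen, and C2 also carries an amino group. C6 is a saturated carbon bearing the hydrogen H6, the amino nitrogen N1 and a vinyl group. A single methylene carbon joins C2 and C6. In the product, C6 holds the double bond to N1 next to the vinyl group, and C2 is saturated with two amino groups on it.

Which bonds must change? C6-H6 breaks and C2-H6 forms, so H6 goes from carbon to carbon. N1-H1 breaks and N4-H1 forms, so H1 goes from nitrogen to nitrogen. C6-N1 rises to a double bond and C2-N4 drops to a single bond. The reacting atoms form a ring of six atoms at the transition state.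

What would you expect from the structures alone? A forecaster who saw no number reasoned that the carbon-to-carbon shift should be costly, since the two carbons share one methylene neighbour and the array of carbon, hydrogen and carbon would be bent. It reasoned that cutting a carbon-hydrogen bond in a neutral molecule with no charged group to push should be expensive. The nitrogen-to-nitrogen shift was thought to be the easier of the two, so the forecaster expected H1 to move first and H6 to cross afterwards. The forecaster pictured a motion in two stages through one transition state. It judged the two sides to be close to balanced in energy, so the transition state should be central. The barrier was expected to be costly, with some relief from the new conjugation to the vinyl group.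

Now walk along the path. Two conventions come before any number. For the energies, the level is B3LYP-D3(BJ)/def2-SVP in the gas phase and the energies are given in electronic energy, unless something else is named; a barrier is counted from the minimum at the reactant end of the path. For the bonds, the bond orders are of Wiberg's kind, in the IAO basis.

Where do the two hydrogens stand a little way into the climb? Watch H1 between its two nitrogens and H6 on its carbon: at 26% of the stretch of the path in which the bonds change the electronic energy at B3LYP-D3(BJ)/def2-SVP in the gas phase is 37.4 kcal/mol above the minimum at the reactant end of the path, with C2-H6 at 2.10 Å (bond order 0.03), N4-H1 at 1.38 Å (0.34), C6-H6 at 1.16 Å (0.83), N1-H1 at 1.29 Å (0.58).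

Next, keep your eye on H6 between C6 and C2, and go on to the top of the path. There at 57% of that stretch the energy is 59.6 kcal/mol, with C2-H6 at 1.77 Å (bond order 0.27), N4-H1 at 1.08 Å (0.71), C6-H6 at 1.52 Å (0.44), N1-H1 at 1.67 Å (0.19).

Do the bonds change one after the other? The blind forecast that N4-H1 would change before C2-H6 along the path holds: along the path C2-H6 lags behind N4-H1. And the two bonds to H1, how do they stand to one another? Along the path N1-H1 and N4-H1 change together.

On the form of the path, the blind forecast that the path would run in two stages does not hold: the path has a single stage.

Where does the top lie? The forecast that the transition state would be central does not hold: judged by how far the bond changes have come, the transition state is late.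

How high is the climb? The path itself has a 59.6 kcal/mol barrier in electronic energy above the minimum at the reactant end of the path at B3LYP-D3(BJ)/def2-SVP in the gas phase. A single-point energy on the same geometries yields a 67.2 kcal/mol barrier in electronic energy above the minimum at the reactant end of the path at ωB97M-V/def2-TZVP//B3LYP-D3(BJ)/def2-SVP in the gas phase. As for the height, the blind forecast of 48.0 kcal/mol for the barrier in electronic energy above the minimum at the reactant end of the path at B3LYP-D3(BJ)/def2-SVP in the gas phase was 11.6 kcal/mol too low.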